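Problem. A hydroxyurea that carries an amidine is asked to rearrange in a single step: `C/[N:8]=[C:7](/C)N[C:2](=O)[NH:9]O>>C[N:8]([C:7]1(C)N[C:2]1=O)[NH:9]O`. How high is the barrier, and what is the reaction energy? The convention for the answer is this: unless something else is named, an energy here is an electronic energy at B3LYP-D3/TZVP in the gas phase, and a barrier is counted from the reactant as the data set optimised it on its own. The energies are the RGD1 data set's own, at B3LYP-D3/TZVP; the set assigned the saddle point to this reaction with a trained classifier and reports no path followed from it at a DFT level; bond orders and charges are ours, at B3LYP-D3(BJ)/def2-SVP on the data set's geometries.

Solution. Read the two drawings side by side. In the reactant, C2 is a carbonyl carbon that holds two nitrogens: N9, which bears the hydroxyl group, and an unlabelled nitrogen with a hydrogen that links C2 to C7. C7 carries a methyl group and is doubly bonded to N8, which has a methyl group of its own. In the product, N9 sits on N8, and C2 is bonded to C7, so a three-membered ring is made of C2, C7 and the linking nitrogen, with the carbonyl oxygen still on C2. Set against each other, the drawings show what changes: C2-C7 forms, N9-N8 forms, and N9-C2 breaks. The double bond C7-N8 drops to a single bond. The four labelled atoms C2, C7, N8 and N9 make up a four-membered ring at the transition state.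

What would one say about the height of the barrier from the drawings alone? The forecaster reasoned that breaking an amide-type carbon-nitrogen bond should be costly. It reasoned that a new nitrogen-nitrogen bond would give little back. The forecaster pictured a tight cyclic arrangement in which N9 would bridge C2 and N8, with poor overlap expected at the migrating nitrogen. The forecaster concluded that the barrier should stand above those of ordinary acyl transfers.

For the forward step the calculation gives a 105.4 kcal/mol barrier in electronic energy at B3LYP-D3/TZVP in the gas phase (above the reactant as the data set optimised it on its own). On the height of the climb, the blind forecast of 66.0 kcal/mol for the barrier in electronic energy at B3LYP-D3/TZVP in the gas phase (above the reactant as the data set optimised it on its own) came out 39.4 kcal/mol too low. For the balance between the two sides the calculation gives a reaction energy of 56.8 kcal/mol in electronic energy at B3LYP-D3/TZVP in the gas phase (between the molecules of the two sides, each as the data set optimised it on its own). The way back from the three-membered ring has a reverse barrier of 48.6 kcal/mol in electronic energy at B3LYP-D3/TZVP in the gas phase (above the product as the data set optimised it on its own).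

The next question is what the four-membered ring looks like at the saddle point. The forecaster expected the breaking bond to be stretched but still present. It reasoned that N9 should already be bonding to N8, to make up for what would be given up at the carbonyl carbon. The calculated geometry has lengths of 1.58 Å for C2-C7 and 1.94 Å for N9-N8 and 1.58 Å for N9-C2 at the transition state. On the new nitrogen-nitrogen contact, the forecast of 1.85 Å for N9-N8 came out 0.09 Å too short, which counts as a hit. On the bond from the carbonyl carbon to the migrating nitrogen, the forecast of 1.95 Å for N9-C2 came out 0.37 Å too long.

Distances alone do not say how much bonding each contact holds, and bond orders serve for that; the bond orders are of Wiberg's kind, in the IAO basis and the charges are IAO charges, at B3LYP-D3(BJ)/def2-SVP on the data set's geometries. The calculation finds C2-C7 with a bond order of 0.65 at the transition state, N9-N8 with a bond order of 0.48 and N9-C2 with a bond order of 0.76. The former double bond appears as C7-N8 with a bond order of 1.18. Measured as a share of each bond's own change, C2-C7 has made 73% of its change in bond order, and N9-N8 has made 47% of its change in bond order. For the bond that is given up, N9-C2 has made 35% of its change in bond order. On the ring closure against the nitrogen-nitrogen contact: at the transition state, N9-N8 is less advanced than C2-C7. On the ring closure against the breaking bond: C2-C7 is further along than N9-C2 at the transition state. As to where the saddle point lies between the two sides, on average the three forming and breaking bonds stand at 52% of their change in bond order at the transition state, and the saddle point is central.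

The answer: a barrier of 105.4 kcal/mol in electronic energy at B3LYP-D3/TZVP in the gas phase (above the reactant as the data set optimised it on its own); a reaction energy of 56.8 kcal/mol in electronic energy at B3LYP-D3/TZVP in the gas phase (between the molecules of the two sides, each as the data set optimised it on its own).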